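Four paths leave the same two molecules: does any one of them stand apart in its barrier?

Start with the structures. You have the diene `FC(F)(F)[C:8]([CH:6]=[CH2:3])=[CH2:9]`, with the trifluoromethyl group on C8, and the aldehyde `O=C/[CH:4]=[CH:7]/Cl`, with chlorine on C7 and the aldehyde group on C4. Two bonds form, joining the diene ends C3 and C9 to C4 and C7, and a six-membered ring closes. C6-C8 rises to a double bond, while C3-C6, C8-C9 and C4-C7 each drop to a single bond.

How can the ends pair up? In the meta pairing, C3-C7 and C9-C4 form, and you arrive at `O=C[C@H:4]1[CH2:9][C:8](C(F)(F)F)=[CH:6][CH2:3][C@@H:7]1Cl`. In the para pairing, C3-C4 and C9-C7 form, and you arrive at `O=C[C@H]1CC=C(C(F)(F)F)C[C@@H]1Cl` on the endo para path and `O=C[C@@H]1CC=C(C(F)(F)F)C[C@H]1Cl` on the exo para path. These two products are mirror images, and each para path gives both. Each pairing also goes by two names, exo and endo, and that gives the four paths. All four have an s-cis diene and a ring of six reacting atoms at the transition state.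

One convention for what comes next: by bond order is meant the Wiberg bond order in the IAO basis, at B3LYP-D3(BJ)/def2-SVP. Two questions stay open. How far has each new bond come, and what barrier does each path have?

Begin with the exo meta path. The optimised structure has 2.13 Å for C3-C7 and 2.41 Å for C9-C4 at the transition state of the exo meta path. How far have these bonds come? C3-C7 has made 40% of its change in bond order, and C9-C4 has made 29% of its change in bond order. And the barrier? The level is ωB97M-V/def2-TZVP//B3LYP-D3(BJ)/def2-SVP in the gas phase and the energies are given in electronic energy, unless something else is named; a barrier is counted from the separated molecules. This path has a barrier of 17.5 kcal/mol in electronic energy above the separated molecules at ωB97M-V/def2-TZVP//B3LYP-D3(BJ)/def2-SVP in the gas phase on the exo meta path.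

Now swap the pairing and take the exo para path. Its saddle point shows 2.45 Å for C3-C4 and 2.09 Å for C9-C7 at the transition state of the exo para path. C3-C4 has made 28% of its change in bond order, and C9-C7 has made 43% of its change in bond order. The calculation assigns this path a barrier of 17.8 kcal/mol in electronic energy above the separated molecules at ωB97M-V/def2-TZVP//B3LYP-D3(BJ)/def2-SVP in the gas phase on the exo para path.

Turn to the endo meta path, where you meet C3-C7 and C9-C4 again. You find 2.14 Å for C3-C7 and 2.43 Å for C9-C4 at the transition state of the endo meta path. C3-C7 has made 41% of its change in bond order, and C9-C4 has made 26% of its change in bond order. This path comes to a barrier of 16.7 kcal/mol in electronic energy above the separated molecules at ωB97M-V/def2-TZVP//B3LYP-D3(BJ)/def2-SVP in the gas phase on the endo meta path.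

The endo para path remains. Its computed structure has 2.49 Å for C3-C4 and 2.09 Å for C9-C7 at the transition state of the endo para path. C3-C4 has made 25% of its change in bond order, and C9-C7 has made 45% of its change in bond order. Here you read a barrier of 16.8 kcal/mol in electronic energy above the separated molecules at ωB97M-V/def2-TZVP//B3LYP-D3(BJ)/def2-SVP in the gas phase on the endo para path.

Back to the opening question. Set side by side, the four paths show a range of 1.1 kcal/mol between the lowest and the highest value of the barrier in electronic energy above the separated molecules at ωB97M-V/def2-TZVP//B3LYP-D3(BJ)/def2-SVP in the gas phase in the series. Now compare the two endo paths: the barrier in electronic energy above the separated molecules at ωB97M-V/def2-TZVP//B3LYP-D3(BJ)/def2-SVP in the gas phase of the endo meta path and that of the endo para path lie 0.1 kcal/mol apart, which counts as about the same. What is the verdict? The endo meta path and the endo para path lie too close to name a winner. Place the endo meta path beside its exo partner: the barrier in electronic energy above the separated molecules at ωB97M-V/def2-TZVP//B3LYP-D3(BJ)/def2-SVP in the gas phase of the endo meta path and that of the exo meta path lie 0.8 kcal/mol apart, which counts as about the same. Across both names and both pairings, the barrier in electronic energy above the separated molecules at ωB97M-V/def2-TZVP//B3LYP-D3(BJ)/def2-SVP in the gas phase on the endo meta path, 16.7 kcal/mol, is lower than that on the exo para path, 17.8 kcal/mol.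

What sets the transition states apart? Look at the two new bonds on each path. On the meta paths, C3-C7 at the transition state of the exo meta path, 2.13 Å, is shorter than C9-C4, 2.41 Å, and C9-C4 at the transition state of the endo meta path, 2.43 Å, is longer than C3-C7, 2.14 Å. On the para paths, C9-C7 at the transition state of the endo para path, 2.09 Å, is shorter than C3-C4, 2.49 Å, and C3-C4 at the transition state of the exo para path, 2.45 Å, is longer than C9-C7, 2.09 Å.

What about bond progress on the para paths? At the transition state of the endo para path, C3-C4 is less advanced than C9-C7, and at the transition state of the exo para path, C3-C4 is less advanced than C9-C7.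

Now the reaction energies. In rising order of the reaction energy in electronic energy between the separate, relaxed molecules of the two sides at ωB97M-V/def2-TZVP//B3LYP-D3(BJ)/def2-SVP in the gas phase: the endo meta path, -50.5 kcal/mol, and the exo meta path, -50.5 kcal/mol, and the endo para path, -50.1 kcal/mol, and the exo para path, -50.1 kcal/mol, about the same.

Where do the transition states stand along the way? The transition state is early in all four paths.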